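`C[C:5]#[N:1].C=[C:4](C)[CH:3](C)[NH2:6]`

We begin with the ring of six atoms that the reacting atoms form at the saddle point: N1, C5, C4, C3, N6 and H6, in the reaction `C[C:5]#[N:1].C=[C:4](C)[CH:3](C)[NH2:6]>>[H]/[N:6]=[CH:3]/C.C=[C:4](C)/[C:5](C)=[N:1]\[H]`. Let us walk round it. On the left we have `C[C:5]#[N:1]`, with its triple bond C5-N1, and `C=[C:4](C)[CH:3](C)[NH2:6]`, where C3 carries N6 and is joined to C4, the carbon with the methylene end. Two bonds form, C5-C4 and N1-H6. Two bonds break, C4-C3 and H6-N6. The bond C3-N6 rises to a double bond, and the triple bond C5-N1 drops to a double bond. On the right stand `[H]/N=C/C` and `[H]/N=C(/C)C(=C)C`.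

We locate the saddle point and the minima on both sides at B3LYP-D3(BJ)/def2-SVP; the other two levels, B3LYP/def2-SVP and M06-2X/def2-TZVP, are single points on those geometries. Now the questions for the board. How high is this saddle point above the separated molecules? How far does that number differ from level to level, and in which direction for each level? And what does each level make of the reaction energy?

What follows is electronic energy at B3LYP-D3(BJ)/def2-SVP in the gas phase wherever nothing else is named, with each barrier counted from the separated molecules.

The shifts go on the board now, and we begin with the level that shares its basis set with the geometry's own. Set against B3LYP-D3(BJ)/def2-SVP, B3LYP/def2-SVP//B3LYP-D3(BJ)/def2-SVP raises the barrier, counted from the separated molecules, by 8.3 kcal/mol, both in electronic energy in the gas phase. Next on the board stands the third level, with its own functional and its own basis set. Set against B3LYP-D3(BJ)/def2-SVP, M06-2X/def2-TZVP//B3LYP-D3(BJ)/def2-SVP raises the barrier, counted from the separated molecules, by 14.2 kcal/mol, both in electronic energy in the gas phase.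

With the shifts written down, we turn to the barriers themselves, in the same order of levels and headed by the geometry's own: the barrier in electronic energy above the separated molecules in the gas phase, always with the saddle point and the minima on both sides as optimised at B3LYP-D3(BJ)/def2-SVP, comes to 55.2 kcal/mol at B3LYP-D3(BJ)/def2-SVP, 63.5 kcal/mol at B3LYP/def2-SVP and 69.4 kcal/mol at M06-2X/def2-TZVP.

Now the two sides of the reaction as separate molecules. We start this column with a 7.8 kcal/mol reaction energy in electronic energy between the separate, relaxed molecules of the two sides at B3LYP-D3(BJ)/def2-SVP in the gas phase. Beside it we write a 7.6 kcal/mol reaction energy in electronic energy between the separate, relaxed molecules of the two sides at B3LYP/def2-SVP//B3LYP-D3(BJ)/def2-SVP in the gas phase. The third entry is an 11.8 kcal/mol reaction energy in electronic energy between the separate, relaxed molecules of the two sides at M06-2X/def2-TZVP//B3LYP-D3(BJ)/def2-SVP in the gas phase.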